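Notes to self on the cycloaddition `CN(C)C(=O)[CH:4]=[N+:6]=[N-:5].C/[CH:8]=[CH:9]/C=O>>CN(C)C(=O)[C@H:4]1[N:6]=[N:5][C@@H:8](C)[C@@H:9]1C=O`.

Start with what the drawings show. In `CN(C)C(=O)[CH:4]=[N+:6]=[N-:5]` the reacting carbon C4 carries one hydrogen and sits next to the carbonyl carbon of the dimethylamide group. C4 is double-bonded to N6, which bears the formal positive charge, and N6 is double-bonded to the terminal N5, which bears the formal negative charge. In `C/[CH:8]=[CH:9]/C=O` the alkene carbon C8 carries a methyl group, and its neighbour C9 carries the aldehyde group. The alkene is drawn trans.

The product `CN(C)C(=O)[C@H:4]1[N:6]=[N:5][C@@H:8](C)[C@@H:9]1C=O` is a five-membered ring. To get there, C4-C9 forms and N5-C8 forms. In the drawings C4-N6 drops to a single bond, and C9-C8 drops to a single bond as well. The formal charges on the two nitrogens are gone in the product. The carbon bearing the amide thus ends up joined to the carbon bearing the aldehyde, and the terminal nitrogen ends up on the carbon bearing the methyl group. At the saddle point the reacting atoms make a ring of five atoms.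

Questions to carry along the path. Does the ring close in one go, or is there a stop on the way? Where on the path does the transition state lie? How far apart are the ends of the two new bonds at each point, and what does it cost to get there?

Conventions, said once. For the energies, the level is B3LYP-D3(BJ)/def2-SVP in the gas phase and the energies are given in electronic energy, unless something else is named; a barrier is counted from the complex of the two partners. For the bonds, by bond order is meant the Wiberg bond order in the IAO basis.

On the overall shape, the path runs in one stage.

Now walk from the reactant end. The things to watch are the two gaps that have to close, carbon to carbon and nitrogen to carbon. In the calculation, at 23% of the stretch of the path in which the bonds change the electronic energy at B3LYP-D3(BJ)/def2-SVP in the gas phase is 16.1 kcal/mol above the complex of the two partners, with C4-C9 at 2.45 Å (bond order 0.13), N5-C8 at 2.29 Å (0.18).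

Next question: where is the top? On the computed path the transition state lies at 45% of the stretch of the path in which the bonds change, and judged by how far the bond changes have come, the transition state is early. The climb at the level of the geometry comes out as a barrier in electronic energy above the complex of the two partners at B3LYP-D3(BJ)/def2-SVP in the gas phase that comes to 21.0 kcal/mol. Single points on the same geometries yield a barrier in electronic energy above the complex of the two partners at ωB97M-V/def2-TZVP//B3LYP-D3(BJ)/def2-SVP in the gas phase that comes to 23.4 kcal/mol.

Then look just past the top, again at the same two gaps and their bond orders. Here at 49% of the stretch of the path in which the bonds change the electronic energy at B3LYP-D3(BJ)/def2-SVP in the gas phase is 20.8 kcal/mol above the complex of the two partners, with C4-C9 at 2.17 Å (bond order 0.40), N5-C8 at 2.03 Å (0.47).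

What remains is where each new bond passes the midpoint of its own change. For the carbon-carbon bond, C4-C9 reaches half of its change at 56% of the stretch of the path in which the bonds change. For the nitrogen-carbon bond, N5-C8 reaches half of its change at 50% of that stretch.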